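`C[CH:7]([CH:9]=[CH2:8])[CH:6](NN)[CH3:1]`

Which of the bonds C8-H1, H1-C1 and C7-C6 has to be made, and which broken, as you read this reaction: `C[CH:7]([CH:9]=[CH2:8])[CH:6](NN)[CH3:1]>>C/[CH:7]=[CH:9]\[CH3:8].NN[CH:6]=[CH2:1]`? A carbon-hydrogen bond forms, a carbon-carbon bond breaks, a carbon-hydrogen bond breaks, two carbon-carbon single bonds become double bonds and a carbon-carbon double bond becomes a single bond: this step and the other members of its class, steps that start from one molecule, taken from two public data sets and computed anew, share this pattern of bonds. The sorting looks at the changing bonds and at which of them share an atom, at nothing beyond in the molecule; the members hold up to 10 non-hydrogen atoms.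

Start with what you have on the left: one open-chain molecule, `[CH2:8]=[CH:9][CH:7](C)[CH:6]([CH3:1])NN`, a hydrazine carrying a branched alkenyl chain. What sits on C6? The hydrazinyl group, bound through its nitrogen, one hydrogen, and the methyl carbon C1, which holds H1 among its three hydrogens. C6 is bonded to C7, and C7 carries a methyl group, one hydrogen and a vinyl group, whose inner carbon is C9 and whose terminal methylene carbon is C8. Now you can answer the opening question. C8-H1 forms at that methylene end, H1-C1 breaks, and C7-C6 breaks, which parts the chain into two pieces. And the other carbon-carbon bonds? C6-C1 rises to a double bond, C9-C7 rises to a double bond and C8-C9 drops to a single bond. At the saddle point the reacting atoms form a ring of six atoms: H1, C1, C6, C7, C9 and C8. What do you get? Two molecules: `C/[CH:7]=[CH:9]\[CH3:8]`, a butene drawn cis, in which C8 is now a methyl carbon, and `[CH2:1]=[CH:6]NN`, in which C6 bears the hydrazinyl group on its new double bond to the methylene carbon C1.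

Both barriers are electronic energies in the gas phase, counted from the minimum at the reactant end of the path, on geometries from B3LYP-D3(BJ)/def2-SVP. At B3LYP/def2-SVP this step's barrier is 46.7 kcal/mol, at B3LYP-D3(BJ)/def2-SVP 46.0 kcal/mol: a move by -0.7 kcal/mol. The class's own record, 50 steps computed alike: a median move of -1.0 kcal/mol, eight of ten from -1.5 kcal/mol to -0.2 kcal/mol: this step lies inside that span. Take the barrier at B3LYP/def2-SVP of a next step computed alike and add the median of its class; the barrier at B3LYP-D3(BJ)/def2-SVP should lie within 0.8 kcal/mol of that: in the class itself that held for eight of ten or more of the steps. Taken as it is, this step's barrier at B3LYP/def2-SVP misses the one at B3LYP-D3(BJ)/def2-SVP by 0.7 kcal/mol; once the median is added the distance is 0.3 kcal/mol (the sum: 45.7 kcal/mol): within the allowance. This step is itself among the 50 steps counted. With the geometries unchanged, a better level, ωB97M-V/def2-TZVP, gives this step a barrier of 56.1 kcal/mol.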